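`C[C:2]1=[CH:7][CH2:9][C:8](C2CCCC2)=[CH:10][CH2:1]1`

A: Start with the ring as drawn. C1 and C9 each carry two hydrogens, and these are the reacting carbons. The methyl group sits on C2, next to C1, and the cyclopentyl group sits on C8, next to C9.

B: Write the step out.

A: It reads `C[C:2]1=[CH:7][CH2:9][C:8](C2CCCC2)=[CH:10][CH2:1]1>>C[c:2]1[cH:7][cH:9][c:8](C2CCCC2)[cH:10][cH:1]1.[H][H]`.

A: The step drawn here, read from left to right, is a loss of dihydrogen from a cyclohexa-1,4-diene to an arene.

B: Which bonds must change?

A: The C1-H1 and H9-C9 bonds break, and the H9-H1 bond forms.

B: What would one expect from these structures alone?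

A: The forecaster judged both alkyl groups unremarkable and expected energies close to those of the unsubstituted diene. The forecaster reasoned that breaking the C1-H1 and H9-C9 bonds in concert would be demanding. It expected the H9-H1 bond to be still long at the saddle point and the stabilization of the new ring to arrive late.

B: And the overall balance?

A: The forecaster reasoned that those two bonds would be traded for the H9-H1 bond plus the stabilization of the ring, and it expected a net step downhill.

B: Then how high is the climb?

A: Barriers are counted from the reactant at its lowest located minimum; unless something else is named they are given in electronic energy, in the gas phase, at ωB97M-V/def2-TZVP//B3LYP-D3(BJ)/def2-SVP. Counted that way, the calculation arrives at a barrier of 50.3 kcal/mol in electronic energy above the reactant at its lowest located minimum at ωB97M-V/def2-TZVP//B3LYP-D3(BJ)/def2-SVP in the gas phase. The blind forecast of 46.0 kcal/mol for the barrier in electronic energy above the reactant at its lowest located minimum at ωB97M-V/def2-TZVP//B3LYP-D3(BJ)/def2-SVP in the gas phase lies 4.3 kcal/mol under the calculated value.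

B: Suppose the count starts at the end of the path itself.

A: That zero yields a barrier of 50.0 kcal/mol in electronic energy above the minimum at the reactant end of the path at ωB97M-V/def2-TZVP//B3LYP-D3(BJ)/def2-SVP in the gas phase.

B: What do the same geometries give at other levels?

A: Side by side, the barrier in electronic energy above the reactant at its lowest located minimum in the gas phase, always with the saddle point and the minima on both sides as optimised at B3LYP-D3(BJ)/def2-SVP, comes to 46.5 kcal/mol at B3LYP-D3(BJ)/def2-SVP, 46.8 kcal/mol at B3LYP-D3(BJ)/def2-TZVP, 51.0 kcal/mol at M06-2X/6-311+G(d,p), 51.8 kcal/mol at ωB97X-D/def2-TZVP and 50.3 kcal/mol at ωB97M-V/def2-TZVP.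

B: Measured against the level of the geometries, what moves?

A: Going from B3LYP-D3(BJ)/def2-SVP to B3LYP-D3(BJ)/def2-TZVP//B3LYP-D3(BJ)/def2-SVP, in electronic energy in the gas phase, moves the barrier, counted from the reactant at its lowest located minimum, by 0.3 kcal/mol, which counts as about the same. Next, going from B3LYP-D3(BJ)/def2-SVP to M06-2X/6-311+G(d,p)//B3LYP-D3(BJ)/def2-SVP, in electronic energy in the gas phase, raises the barrier, counted from the reactant at its lowest located minimum, by 4.5 kcal/mol. The last comparison is this: going from B3LYP-D3(BJ)/def2-SVP to ωB97X-D/def2-TZVP//B3LYP-D3(BJ)/def2-SVP, in electronic energy in the gas phase, raises the barrier, counted from the reactant at its lowest located minimum, by 5.3 kcal/mol.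

B: Where does the step lead?

A: The path shows a reaction energy of 0.9 kcal/mol in electronic energy between the minima at the two ends of the path at ωB97M-V/def2-TZVP//B3LYP-D3(BJ)/def2-SVP in the gas phase. The geometry's level has a reaction energy of -1.7 kcal/mol in electronic energy between the minima at the two ends of the path at B3LYP-D3(BJ)/def2-SVP in the gas phase. The calculation adds a reaction energy of 2.6 kcal/mol in electronic energy between the separate, relaxed molecules of the two sides at ωB97M-V/def2-TZVP//B3LYP-D3(BJ)/def2-SVP in the gas phase. The blind forecast of -7.0 kcal/mol for the reaction energy in electronic energy between the separate, relaxed molecules of the two sides at ωB97M-V/def2-TZVP//B3LYP-D3(BJ)/def2-SVP in the gas phase lies 9.6 kcal/mol under the calculated value.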